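Notes for later, on one step. The forecaster saw the structures, the bonds that change, the level, the medium and the question, and it saw no number of the calculation. Start where it started, with the drawing: `Clc1ccc([N:4]=[N+:8]=[N-:3])cc1.CO[C:9]#[C:1]C>>CO[c:9]1[n:3][n:8][n:4](-c2ccc(Cl)cc2)[c:1]1C`. The step drawn here, read from left to right, is a 1,3-dipolar cycloaddition of an azide to an alkyne. Partner A is `[N-:3]=[N+:8]=[N:4]c1ccc(Cl)cc1`, which bears N3, N4 and N8, and partner B is `C[C:1]#[C:9]OC`, which bears C1 and C9.

Reading the drawing: N4 carries the chlorinated benzene ring, N8 sits in the middle of the azide chain and N3 is its free end. On the alkyne, C9 carries the methoxy group and C1 carries the methyl group. Two bonds form, N4-C1 and N3-C9. Nothing is drawn as breaking. The drawn product holds a five-membered ring of three nitrogens and two carbons. The benzene ring stays on N4, the methoxy group on C9 and the methyl group on C1.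

The forecaster reasoned that the donating methoxy group should polarise the triple bond and make C1 the nucleophilic end. It mistook N4 for the more electrophilic nitrogen and N3 for the more nucleophilic one, though in an azide the substituted nitrogen is the nucleophilic end and the terminal nitrogen the electrophilic one. From there the forecaster inferred that N4-C1 should be the shorter of the two new bonds at the transition state. It expected N3-C9 to stay longer, because C9 should be deactivated toward attack by the oxygen beside it and, on that mistaken view of the azide, N3 should be the less electrophilic nitrogen. The forecaster thought that the barrier should be governed by the cost of bending the azide and by the lost translation and rotation. It expected the pairing of this alkyne with this azide to lower that cost only moderately. The forecaster pictured both forming bonds still beyond bonding distance with the azide already bent, and it concluded that the transition state should sit midway along the path.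

Now the calculation. The saddle point carries a single imaginary frequency of 385i cm-1, and the path runs in one stage.

Geometry next, one forming bond at a time. Between the aryl nitrogen and the methyl-bearing carbon, the optimised structure has N4-C1 measuring 2.33 Å at the transition state. The forecast of 2.12 Å for N4-C1 came out 0.21 Å too short. Across the other side, between the free azide end and the methoxy-bearing carbon, the computed structure has N3-C9 measuring 2.18 Å. The forecast of 2.32 Å for N3-C9 came out 0.14 Å too long, which counts as a hit. Set side by side, N3-C9 at the transition state, 2.18 Å, is shorter than N4-C1, 2.33 Å. The forecast that N4-C1 would be the shorter of the two does not hold. For scale, the ring closes with N4-C1 measuring 1.38 Å at the product end of the path and N3-C9 measuring 1.35 Å. What moves in the imaginary mode? Of the stretching of the two forming bonds in the imaginary mode, N3-C9 makes up 70%.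

Now the bonding. By bond order is meant the Wiberg bond order in the IAO basis, at B3LYP-D3(BJ)/def2-SVP. The two new contacts show an N4-C1 bond order of 0.22 at the transition state and an N3-C9 bond order of 0.29. Inside the partners, the saddle point has an N8-N3 bond order of 2.12 and a C1-C9 bond order of 2.36. How much of the change is that? N4-C1 has covered 18% of the way to its product bond order, and N3-C9 has covered 22% of the way to its product bond order. On average the two forming bonds stand at 20% of their change in bond order. The blind forecast that the transition state would be central does not hold: this is an early transition state.

That leaves the energy. Unless the sentence names something else, read every energy as free energy (low modes after Grimme, 1 atm) at ωB97X-D/def2-TZVP on geometries from B3LYP-D3(BJ)/def2-SVP in the gas phase and every barrier as measured from the complex of the two partners. What does it cost to deform each molecule into its saddle-point form? The electronic distortion energy of partner A at B3LYP-D3(BJ)/def2-SVP in the gas phase, 17.8 kcal/mol, is larger than that of partner B, 13.0 kcal/mol. Over the whole path, the calculation has a reaction energy of -66.7 kcal/mol in free energy (low modes after Grimme, 1 atm) between the minima at the two ends of the path at ωB97X-D/def2-TZVP//B3LYP-D3(BJ)/def2-SVP in the gas phase. The last question is the height of the climb. The barrier in free energy (low modes after Grimme, 1 atm) above the complex of the two partners in the gas phase, always with the saddle point and the minima on both sides as optimised at B3LYP-D3(BJ)/def2-SVP, comes to 24.0 kcal/mol at B3LYP-D3(BJ)/def2-SVP, 26.2 kcal/mol at B3LYP-D3(BJ)/def2-TZVP, 28.8 kcal/mol at M06-2X/6-31G(d), 29.6 kcal/mol at ωB97X-D/6-311+G(d,p) and 31.0 kcal/mol at ωB97X-D/def2-TZVP. The blind forecast of 26.0 kcal/mol for the barrier in free energy (low modes after Grimme, 1 atm) above the complex of the two partners at ωB97X-D/def2-TZVP//B3LYP-D3(BJ)/def2-SVP in the gas phase came out 5.0 kcal/mol too low.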